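`O=[C:1]=[C:8](F)F.CC[C:5]#[C:9]C`

Let us start with the bonds we have to make: C8-C5 forms and C1-C9 forms, in the reaction we have up on the board, `O=[C:1]=[C:8](F)F.CC[C:5]#[C:9]C>>CC[C:5]1=[C:9](C)[C:1](=O)[C:8]1(F)F`. We also watch C8-C1 and C9-C5. C8-C1 is drawn double in `O=C=C(F)F` and drops to a single bond in `CC[C:5]1=[C:9](C)[C:1](=O)[C:8]1(F)F`. C9-C5 is drawn triple in `CC#CCC` and double in the same product.

Let us read the partners atom by atom. In the ketene partner C1 carries the oxygen and is joined to C8, and C8 carries the two fluorines. In the other partner C5 carries the ethyl group and C9 carries the methyl group. Reading the product, we find C5 joined to C8 and to C9, and C9 joined to C1, which keeps its oxygen as a carbonyl group. The two fluorines stay on C8, the ethyl group stays on C5 and the methyl group stays on C9. Every atom of the two molecules ends up in the one product. The ring in the product has four atoms.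

As drawn, from left to right, this step is a [2+2] cycloaddition of a ketene with an alkyne to a cyclobutenone.

Now we want to walk along the path, and for that we need a common language on the board. The setting, unless another is named: electronic energy, B3LYP-D3(BJ)/def2-SVP, the gas phase, with a barrier measured from the complex of the two partners. By bond order is meant the Wiberg bond order in the IAO basis, by charge the IAO charge.

We put our finger on the two pairs of atoms, C1 with C9 and C8 with C5. 1% into the stretch of the path in which the bonds change, the electronic energy at B3LYP-D3(BJ)/def2-SVP in the gas phase stands at 2.3 kcal/mol above the complex of the two partners; C8-C5 is 2.91 Å long (bond order 0.01), C1-C9 is 2.40 Å long (0.11).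

Now for the top of the climb. Where does the transition state lie? The transition state lies at 18% of the stretch of the path in which the bonds change. How high is that saddle point? The calculation gives a 5.1 kcal/mol barrier in electronic energy above the complex of the two partners at B3LYP-D3(BJ)/def2-SVP in the gas phase. Beside it stands a 6.5 kcal/mol barrier in electronic energy above the complex of the two partners at ωB97M-V/def2-TZVP//B3LYP-D3(BJ)/def2-SVP in the gas phase.

How far have the bond changes come at that point? Judged by how far the bond changes have come at the transition state, 22% on average (under 40% early, over 60% late), the transition state is early; the per cent of the stretch says where it lies on the way, which is another measure. Which of the two new bonds, C1-C9 or C8-C5, has come further there? At the transition state, C1-C9 is further along than C8-C5. And over the whole path, do C1-C9 and C8-C5 change together or one after the other? Along the path C8-C5 lags behind C1-C9. Where along the stretch does each of them reach the middle of its change? C1-C9 reaches half of its change at 22% of the stretch of the path in which the bonds change, and C8-C5 reaches half of its change at 65% of that stretch.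

We put our finger back on C1 with C9 and on C8 with C5. 51% into the stretch of the path in which the bonds change, the electronic energy at B3LYP-D3(BJ)/def2-SVP in the gas phase stands at 0.1 kcal/mol above the complex of the two partners; C8-C5 is 2.45 Å long (bond order 0.32), C1-C9 is 1.57 Å long (0.78). From the point at 51% of that stretch the energy has 69.3 kcal/mol yet to fall to the minimum at the product end of the path. The step as a whole comes with a -69.2 kcal/mol reaction energy in electronic energy between the minima at the two ends of the path at B3LYP-D3(BJ)/def2-SVP in the gas phase.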